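The bonds that have to be made in `CC(=O)[C:4]#[N+:2][S-:3].Cc1ccc(S(=O)(=O)[C:6]#[N:7])cc1>>CC(=O)[c:4]1[n:2][s:3][c:6](S(=O)(=O)c2ccc(C)cc2)[n:7]1` are C4-N7 and S3-C6, and no bond is drawn as broken. C4-N2 and N7-C6 are drawn as triple bonds on the left and as ring bonds on the right.

The molecule `CC(=O)[C:4]#[N+:2][S-:3]` is a chain of three atoms, C4, N2 and S3. C4 is bound to N2 by a triple bond and N2 to S3 by a single bond. N2 carries the formal positive charge, S3 the formal negative charge, and C4 bears the acetyl group. The other molecule, `Cc1ccc(S(=O)(=O)[C:6]#[N:7])cc1`, holds its triple bond between C6 and N7. C6 is joined to the sulfonyl group, whose sulfur also bears a benzene ring with a methyl group in the para position. The methyl group and the two oxygens on sulfur appear unchanged on both sides of the drawing.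

The ends of the chain each take a new neighbour: C4 takes N7, and S3 takes C6. The product as drawn holds a five-membered ring. Around it run C4, N2, S3, C6 and N7. The acetyl group stays on C4, the sulfonyl group stays on C6, and the drawn product carries no formal charges.

As drawn, from left to right, this step is a 1,3-dipolar cycloaddition of a nitrile sulfide to a cyano group.

Numbers now enter, and their terms come with them. Energies are given in electronic energy at B3LYP-D3(BJ)/def2-SVP in the gas phase and a barrier is counted from the complex of the two partners, unless something else is named. By bond order is meant the Wiberg bond order in the IAO basis. Along the path the bonds change in one stage.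

Where on the path does the transition state lie? 35% of the stretch of the path in which the bonds change lies before the transition state.

How far has it come in bond order? At the transition state the two forming bonds stand, on average, at 18% of their change in bond order; under 40% counts as early and over 60% as late, so it is early; the per cent of the stretch measures something else, the place on the way.

What separates C4 from N7, and S3 from C6, at that place? 35% into the stretch of the path in which the bonds change, the electronic energy at B3LYP-D3(BJ)/def2-SVP in the gas phase stands at 4.3 kcal/mol above the complex of the two partners; C4-N7 is 2.33 Å long (bond order 0.18), S3-C6 is 2.45 Å long (0.29).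

How high is the barrier on the way to the ring? The calculation gives a 4.3 kcal/mol barrier at B3LYP-D3(BJ)/def2-SVP in the gas phase, in electronic energy, above the complex of the two partners, with a 6.3 kcal/mol barrier at ωB97M-V/def2-TZVP//B3LYP-D3(BJ)/def2-SVP in the gas phase, in electronic energy, above the complex of the two partners beside it.

The atoms to watch are still the pairs C4 and N7, S3 and C6. What do these two bonds look like where the stretch of bond change runs out? 100% into the stretch of the path in which the bonds change, the electronic energy at B3LYP-D3(BJ)/def2-SVP in the gas phase stands at 42.8 kcal/mol below the complex of the two partners; C4-N7 is 1.42 Å long (bond order 1.18), S3-C6 is 1.81 Å long (1.11).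

The point at 100% of that stretch is not the path's end: its energy stands 9.5 kcal/mol above the minimum at the product end of the path. The step as a whole has a -52.3 kcal/mol reaction energy at B3LYP-D3(BJ)/def2-SVP in the gas phase, in electronic energy, between the minima at the two ends of the path. This step's reaction energy is better taken from ωB97M-V/def2-TZVP, which on the same geometries gives -61.2 kcal/mol.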